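In `COC(=O)C[C:1]#[N+:2][S-:4].C[C:7](C=O)=[CH2:8]>>COC(=O)C[C:1]1=[N:2][S:4][C@:7](C)(C=O)[CH2:8]1` the bonds to be made are C1-C8 and S4-C7, and nothing is broken outright: C1-N2 drops to a double bond and C8-C7 drops to a single bond. The partner `COC(=O)C[C:1]#[N+:2][S-:4]` is a nitrile sulfide. C1 is triply bonded to N2, N2 bears the formal plus charge, and S4, at the other end of the unit, bears the formal minus charge. C1 also carries a methylene group that leads on to the methyl ester. The other partner, `[CH2:8]=[C:7](C)C=O`, brings the double bond C8-C7. C8 is a methylene end with two hydrogens, and C7 carries a methyl group and a formyl group. The two ends of the three-atom unit, C1 and S4, are the atoms that take up new partners: C1 joins C8, the unsubstituted end of the alkene, and S4 joins C7, the substituted end. The product `COC(=O)C[C:1]1=[N:2][S:4][C@:7](C)(C=O)[CH2:8]1` holds a five-membered ring of three carbons, one nitrogen and one sulfur. Going round it from C1, one meets N2, S4, C7 and C8, and C8 is joined back to C1. Both formal charges are gone from the drawing, and N2 is now neutral, with a double bond to C1 and a single bond to S4. C1 keeps the side chain with the ester group. C7 now has four different neighbours, namely S4, C8, the methyl group and the formyl group, so it is a stereocentre, drawn with one configuration. In the transition state of this step the formyl group is s-cis to the double bond C8-C7. How high is the barrier of this step?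

No structure was relaxed in a solvent: each number there rests on single points at the gas-phase geometries and is set against the gas phase; energies are electronic, at B3LYP-D3(BJ)/def2-SVP, the barrier counted from the complex of the two partners; 0.5 kcal/mol or less counts as about the same. The calculation finds a barrier of 9.3 kcal/mol in the gas phase for this step. The formyl group on C7 keeps its carbon-oxygen double bond as drawn. Acetonitrile raises the barrier by 1.2 kcal/mol in the conductor-like model and raises it by 1.4 kcal/mol in SMD. The ester group on the side chain is likewise drawn alike on both sides of the arrow. Toluene raises the barrier by 0.6 kcal/mol in the conductor-like model and raises it by 0.9 kcal/mol in SMD. Acetonitrile leaves the barrier 0.6 kcal/mol above where toluene leaves it, both in the conductor-like model. Charges are IAO charges. The labelled atoms are C1, N2 and S4 of the nitrile sulfide and C7 and C8 of the alkene, and at them C1-C8 and S4-C7 form, C1-N2 drops to a double bond and C8-C7 drops to a single bond. At the transition state the labelled atoms bear about as much charge, signs aside, as at the reactant end of the path. Of every 100 steps computed alike whose labelled atoms bear about as much charge, signs aside, at the transition state, acetonitrile in the conductor-like model lowers the barrier in 51, leaves it about the same in 33 and raises it in 16: this step is one of the 16 with the higher barrier; in SMD acetonitrile raises this step's barrier.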